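Bonds to track in `c1ccc(-[c:1]2nc[cH:9][n:3][n:5]2)cc1.CS[C:2]#[CH:8]>>CS[c:2]1[c:1](-c2ccccc2)nc[cH:9][cH:8]1.[N:3]#[N:5]`: C1-C2 and C9-C8 are new on the product side, C1-N5 and N3-C9 are gone.

As drawn, from left to right, this step is a Diels-Alder reaction of a triazine or pyridazine with an alkyne in which dinitrogen leaves in the same kinetic step. From the saddle point the path followed at this level leads down to the aromatic ring and dinitrogen and passes the bicyclic adduct's geometry without stopping at a minimum.

Start with the left side. `c1ccc(-[c:1]2nc[cH:9][n:3][n:5]2)cc1` is a triazine: a six-membered ring of three nitrogens and three carbons, with a phenyl group on one of those carbons. That carbon is C1. C9 carries a hydrogen and lies across the ring from C1, with two ring atoms between them on either path: N5 and N3 on one, an unlabelled nitrogen and an unlabelled carbon on the other. The partner, `[CH:8]#[C:2]SC`, is a small alkyne with C2 and C8 as its triple-bonded carbons. C2 carries a sulfur that bears a methyl group, and C8 carries a hydrogen.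

Now the right side. `CS[c:2]1[cH:8][cH:9]cn[c:1]1-c1ccccc1` is a pyridine, a six-membered ring of one nitrogen and five carbons, and `[N:3]#[N:5]` is dinitrogen, made of N3 and N5. Each new bond joins a triazine carbon to an alkyne carbon: C1 to C2, C9 to C8. Two atoms of the pyridine ring, C2 and C8, come from the alkyne, and the other four come from the triazine. Its nitrogen is the unlabelled one, bonded to C1. The carbon with the phenyl group is now the neighbour of the carbon with the sulfur, and C8 and C9 are neighbouring ring carbons with a hydrogen each. C2-C8, the triple bond of the alkyne, is a ring bond of the pyridine. N5-N3, a ring bond of the triazine, is the triple bond of dinitrogen.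

Each reaction energy is taken between the separate, relaxed molecules of the two sides; all energies are electronic energies in the gas phase; one set of geometries, optimised at B3LYP-D3(BJ)/def2-SVP, serves both levels. For this step the calculation gives a reaction energy of -94.4 kcal/mol at B3LYP-D3(BJ)/def2-SVP and of -93.7 kcal/mol at B3LYP-D3(BJ)/def2-TZVP, a shift of +0.7 kcal/mol. For this class (156 counted steps), shifts run from 0.0 kcal/mol to +1.7 kcal/mol in eight cases of ten, with a median of +1.0 kcal/mol; this step is among those counted and lies inside that span. For a further step of this class, add 1.0 kcal/mol to its reaction energy at B3LYP-D3(BJ)/def2-SVP to estimate the one at B3LYP-D3(BJ)/def2-TZVP; the margin is 1.0 kcal/mol, as far as that span reaches from the median; that margin is on the change of level alone. For this step the rule yields -94.4 kcal/mol plus 1.0 kcal/mol, that is -93.4 kcal/mol, against -93.7 kcal/mol at B3LYP-D3(BJ)/def2-TZVP; 0.3 kcal/mol apart, inside the margin.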